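Question: for the rearrangement `C[CH:9]([N:8]=[C:2]=O)[C:3](=O)O>>C[CH:9]1[C:2](=O)[N:8]1[C:3](=O)O`, how high is the barrier, how long are the changing bonds at the saddle point, and where does the saddle point sit between the two sides?

The forecaster thought at once of a skeletal rearrangement in which three bonds change in one act. The forecaster pictured the carboxyl carbon shifting from carbon to the isocyanate nitrogen, while the carbon left behind would close onto the central isocyanate carbon. The forecaster reasoned that nothing in the reactant should help this. In the forecaster's view the bond to be given up was an ordinary single bond between two carbons, and the migrating group was thought, probably mistakenly, to have nothing that would ease its shift to nitrogen; in fact the carboxyl carbon is electrophilic and can accept a nitrogen lone pair. The forecaster judged that the small ring would be costly to build. The forecaster held that the readiness of the isocyanate carbon to accept an attack would count for little against these costs, and that the methyl group would help only mildly. A barrier well above that of a polar addition was therefore expected. The forecaster assumed that the product would lie high in energy, so the transition state should look like the product. The forecaster concluded that C9-C3 should be largely broken and strongly stretched there, and that C9-C2 should be forming but still long.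

Now the structures as drawn. In the reactant `C[CH:9]([N:8]=[C:2]=O)[C:3](=O)O`, C9 carries a methyl group, the isocyanate nitrogen N8 and the carboxyl carbon C3. In the product `C[CH:9]1[C:2](=O)[N:8]1[C:3](=O)O`, C9, C2 and N8 make up a ring of three atoms, and C3 sits on N8. Between the two pictures, C9-C2 forms, C3-N8 forms and C9-C3 breaks. The reacting atoms C9, C2, N8 and C3 form a ring of four atoms at the transition state.

The geometry comes next. The calculation gives 1.56 Å for C9-C2 and 1.66 Å for C3-N8 and 1.75 Å for C9-C3 at the transition state. To ask how much of each bond is there, a convention is needed: the charges are IAO charges and the bond orders are of Wiberg's kind, in the IAO basis, at B3LYP-D3(BJ)/def2-SVP on the data set's geometries. For the two forming bonds the calculation gives a bond order of 0.72 for C9-C2 at the transition state and a bond order of 0.58 for C3-N8. For the breaking bond it gives a bond order of 0.53 for C9-C3, and for the isocyanate bond a bond order of 1.39 for N8-C2. On how far each has come: C9-C2 stands at 79% of its change in bond order, C3-N8 stands at 54% of its change in bond order, and C9-C3 stands at 44% of its change in bond order. On the ring closure set against the arrival of the carboxyl carbon at nitrogen: at the transition state, C9-C2 is further along than C3-N8. On the ring closure set against the bond that is given up: C9-C2 is further along than C9-C3 at the transition state. For the whole set, on average the three forming and breaking bonds stand at 59% of their change in bond order at the transition state, and the calculation gives a synchronicity of 0.83 at the transition state. The charges at the four reacting atoms show C9 with a charge of -0.06 e at the transition state, C3 with a charge of 0.57 e and N8 with a charge of -0.25 e. The fourth atom is C2 with a charge of 0.45 e.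

With the geometry in hand the energies can be asked for, and one convention holds throughout: unless something else is named, an energy here is an electronic energy at B3LYP-D3/TZVP in the gas phase, and a barrier is counted from the reactant as the data set optimised it on its own. The energies are the RGD1 data set's own, at B3LYP-D3/TZVP; the set assigned the saddle point to this reaction with a trained classifier and reports no path followed from it at a DFT level; bond orders and charges are ours, at B3LYP-D3(BJ)/def2-SVP on the data set's geometries. For the forward step the calculation gives a barrier of 93.8 kcal/mol in electronic energy at B3LYP-D3/TZVP in the gas phase (above the reactant as the data set optimised it on its own). Between the two sides it gives a reaction energy of 35.2 kcal/mol in electronic energy at B3LYP-D3/TZVP in the gas phase (between the molecules of the two sides, each as the data set optimised it on its own). For the way back it gives a 58.6 kcal/mol reverse barrier in electronic energy at B3LYP-D3/TZVP in the gas phase (above the product as the data set optimised it on its own).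

The verdicts follow, item by item. On the height of the step: the blind forecast of 70.0 kcal/mol for the barrier in electronic energy at B3LYP-D3/TZVP in the gas phase (above the reactant as the data set optimised it on its own) came out 23.8 kcal/mol too low. On where the saddle point sits: the blind forecast that the transition state would be late does not hold: the saddle point is central. On the ring-closing bond: the blind forecast of 1.90 Å for C9-C2 at the transition state came out 0.34 Å too long. On the bond that is given up: the forecast of 2.05 Å for C9-C3 came out 0.30 Å too long.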